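Let us begin with what the forecaster could see: two structures, the bonds that change, the level and the medium. It could see no number from any calculation, and that is where we put ourselves at this board. We write the step out in full: `C/[CH:5]=[CH:1]\N.N[N:6](N)[CH3:8]>>C[CH:5]([CH:1](N)[CH3:8])[N:6](N)N`. Partner A is `[CH3:8][N:6](N)N`, which bears N6 and C8, and partner B is `C/[CH:5]=[CH:1]\N`, which bears C1 and C5. In partner A, N6 carries the methyl carbon C8 and two amino groups. In partner B, C1 and C5 are the two ends of the double bond; C1 carries an amino group and C5 a methyl group. Reading across the arrow, C8-N6 breaks, C8-C1 forms, N6-C5 forms, and C1-C5 drops to a single bond. The reacting atoms form a ring of four atoms at the transition state.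

The forecaster reasoned from those structures alone. The forecaster reasoned that this four-centre addition of a saturated bond across a double bond would be a thermally forbidden process. It reasoned that the methyl group would have no lone pair or pi system to soften the reorganisation of electrons. The forecaster judged that the barrier should lie in the range typical of forbidden four-centre processes. The forecaster pictured the methyl transfer as partly dissociative, so C8-C1 should be long at the transition state. The forecaster reasoned that the lone pair on N6 would begin bonding to C5 early, and that N6-C5 should be somewhat shorter. The forecaster judged the overall reaction to be modestly exothermic, and it concluded that the transition state should be central.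

We turn to the calculation, and to the height of the climb. Energies are given in electronic energy at ωB97M-V/def2-TZVP//B3LYP-D3(BJ)/def2-SVP in the gas phase, unless something else is named, and a barrier is counted from the separated molecules. The climb to the four-atom ring meets a barrier of 78.4 kcal/mol in electronic energy above the separated molecules at B3LYP-D3(BJ)/def2-SVP in the gas phase. Next to it we write a barrier of 84.4 kcal/mol in electronic energy above the separated molecules at ωB97M-V/def2-TZVP//B3LYP-D3(BJ)/def2-SVP in the gas phase. The blind forecast of 60.0 kcal/mol for the barrier in electronic energy above the separated molecules at ωB97M-V/def2-TZVP//B3LYP-D3(BJ)/def2-SVP in the gas phase lies 24.4 kcal/mol under the calculated value.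

What do the two partners spend on reaching that shape? On the distortion side, the electronic distortion energy of partner A at B3LYP-D3(BJ)/def2-SVP in the gas phase, 53.0 kcal/mol, is smaller than that of partner B, 61.7 kcal/mol. Against this stands an electronic interaction energy of -36.4 kcal/mol between the two distorted partners at the transition state at B3LYP-D3(BJ)/def2-SVP in the gas phase. As for the frontier orbitals, the gap from the HOMO of partner B to the LUMO of partner A at B3LYP-D3(BJ)/def2-SVP, 6.5 eV, is smaller than the gap from the HOMO of partner A to the LUMO of partner B at B3LYP-D3(BJ)/def2-SVP, 6.8 eV.

Now the geometry at the saddle point, bond by bond. The optimised structure has C8-C1 at 2.46 Å at the transition state. The forecast of 2.15 Å for C8-C1 is 0.31 Å shorter than the calculated value. At the new bond to nitrogen we read N6-C5 at 1.50 Å. The forecast of 2.05 Å for N6-C5 is 0.55 Å longer than the calculated value. For scale we write down C8-C1 at 1.53 Å at the product end of the path and N6-C5 at 1.47 Å. For the bond on its way out we note C8-N6 at 1.45 Å at the reactant end of the path and C8-N6 at 1.95 Å at the transition state.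

How far has each bond come, then? The charges are IAO charges and the bond orders are of Wiberg's kind, in the IAO basis, at B3LYP-D3(BJ)/def2-SVP. We take the electrons now: partner A has given up 0.23 e of charge at the transition state, and partner B has taken up 0.23 e of charge at the transition state. At C1 the calculation sets -0.05 e on C1 at the reactant end of the path beside -0.31 e on C1 at the transition state. The three bonds that form and break carry a C8-C1 bond order of 0.43, an N6-C5 bond order of 0.89 and a C8-N6 bond order of 0.48. The double bond of partner B shows a C1-C5 bond order of 1.04. Read as progress, N6-C5 stands at 91% of its change in bond order, C8-C1 stands at 42% of its change in bond order, and C8-N6 stands at 53% of its change in bond order. Of the pairs on the board, N6-C5 is further along than C8-C1 at the transition state, and N6-C5 is further along than C8-N6 at the transition state. On average the three forming and breaking bonds stand at 62% of their change in bond order at the transition state. The blind forecast that the transition state would be central does not hold: this is a late transition state.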